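`COC(=O)[C:8](C#N)=[N+:2]=[N-:1].O=C[CH:7]=[CH2:6]`

The bonds at stake, C8-C7, N1-C6, C8-N2 and C7-C6, are all read from `COC(=O)[C:8](C#N)=[N+:2]=[N-:1].O=C[CH:7]=[CH2:6]>>COC(=O)[C@@:8]1(C#N)[N:2]=[N:1][CH2:6][C@@H:7]1C=O`.

The step drawn here, read from left to right, is a 1,3-dipolar cycloaddition of a diazo compound to an alkene.

The left-hand partner, `COC(=O)[C:8](C#N)=[N+:2]=[N-:1]`, is the diazo compound. Its carbon C8 carries two groups, a methyl ester and a cyano group, and is bonded to N2, the middle nitrogen, which has the formal plus charge. N1, the end nitrogen, has the formal minus charge. The other partner, `[CH2:6]=[CH:7]C=O`, is acrolein, the alkene of the pair. Its C6 is a bare methylene end, while C7 holds one hydrogen and the aldehyde group.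

Two bonds form. C8-C7 joins the diazo carbon to the alkene carbon that bears the aldehyde group, and N1-C6 joins the end nitrogen to the methylene end. C8-N2 drops to a single bond. C7-C6 drops to a single bond. N2 and N1 stay joined, and the drawing has a double bond between them on both sides of the arrow. No bond is drawn as breaking: nothing leaves, and every atom of both partners ends up in the one product, `COC(=O)[C@@]1(C#N)N=NC[C@@H]1C=O`, which is drawn with no formal charges.

That product is a five-membered ring. Reading round it from C8, the ring runs through N2, N1, C6 and C7, and back to C8, with the nitrogen-nitrogen double bond inside it. The ester and cyano groups remain on C8, which now has four bonds to groups other than hydrogen: the ester, the cyano group, N2 and C7. The aldehyde group remains on C7, right next to C8, so these two neighbouring ring carbons carry all three groups. C6 carries none and sits as a methylene between N1 and C7. No change is drawn at the ester, cyano or aldehyde groups themselves. C8 and C7 are both stereocentres in the product as drawn.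

At the saddle point the reacting atoms form a ring of five atoms.

Counted from the complex of the two partners, the energies are electronic, at B3LYP-D3(BJ)/def2-SVP in the gas phase; how far a bond has come is measured by the share made of its change in Wiberg bond order from end to end of the path.

The barrier comes to 24.7 kcal/mol, the reaction energy to -9.6 kcal/mol.

At the saddle point C8-C7 measures 2.28 Å (bond order 0.32) and N1-C6 measures 1.98 Å (bond order 0.47).

The 657 steps of its class, computed alike, have a median of 34% for how far the two forming bonds have come at the saddle point, and eight of ten lie between 27% and 39%; here it is 40% on the mean: this step lies at the upper edge of that span, within a point of its end.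

Up to a reaction energy of -23.3 kcal/mol, their median, these steps make up the more downhill half, with saddle points at a median of 32%; the other half at 37%: in this class the bonds have come less far at the saddle points of the more downhill steps; this step is of the less downhill half.

Its class beside two others computed alike, in the order of their median reaction energies; each gives that median and the median of how far the bonds have come at the saddle points: 166 steps of the kind a 1,3-dipolar cycloaddition of a nitrile ylide to an alkene: -61.9 kcal/mol, 23%; this step's own class, 657 steps: -23.3 kcal/mol, 34%; 90 steps of the kind a retro-Diels-Alder loss of an alkyne from a 7-oxanorbornadiene to a furan: +11.2 kcal/mol, 60%.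

In this step's class the bonds have come within 7 points of the class's median in eight of ten or more of the steps: so much to allow for on a next step of the class; less far the more downhill that next step is. This step's reaction energy is better taken from ωB97M-V/def2-TZVP, which on the same geometries gives -18.0 kcal/mol. At ωB97M-V/def2-TZVP the median reaction energy for this step's class would be about -31 kcal/mol in place of -23.3 kcal/mol. At ωB97M-V/def2-TZVP the median reaction energy for the 1,3-dipolar cycloaddition of a nitrile ylide to an alkene would be about -70 kcal/mol in place of -61.9 kcal/mol.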